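In the reaction `CC(=O)O[C@@H:6]1[C:5](=O)[CH:3]=[C:1]1C>>CC(=O)O/[CH:6]=[C:1](\C)[CH:3]=[C:5]=O`, an acetoxy group sits through its oxygen on C6 and a methyl group sits on C1, while the ketone carbon C5 stands next to C6. The step drawn here, read from left to right, is an electrocyclic ring opening of a cyclobutenone to a vinylketene. The reactant has a ring of four carbons: C6, a stereocentre with one hydrogen, is bonded to C5 and to C1, and C3, which bears one hydrogen, is joined to C1 by the ring's double bond and to C5 by a single bond. The single bond C5-C6 breaks, and this opens the ring. C1-C6 rises to a double bond, C3-C1 drops to a single bond, and C5-C3 rises to a double bond. The product is an open chain in which C6 is an alkene carbon with the acetoxy group and one hydrogen, and C5 has two double bonds, one to C3 and one to its oxygen. Across C1-C6, the product is drawn with the acetoxy group cis to the methyl group. The barriers told here are electronic energies, all at B3LYP-D3(BJ)/def2-SVP; no structure was relaxed in a solvent model: each such model acts on the gas-phase geometries as they are; as its zero a barrier has the reactant at its lowest located minimum. This step has a barrier of 22.8 kcal/mol in the gas phase and one of 24.0 kcal/mol in a conductor-like polarizable continuum model of acetonitrile, and the shift is +1.2 kcal/mol. Across the 919 steps counted in this class, a median shift of +1.4 kcal/mol is found, and a span of +0.4 kcal/mol to +2.1 kcal/mol for eight of ten; this step belongs to those counted and lies within that span. With a further step of the class in view, the estimate of the barrier in the conductor-like model of acetonitrile is the value in the gas phase plus 1.4 kcal/mol; the margin on that is 1.0 kcal/mol (so far does the span reach from its median); such a margin leaves the continuum model's own error aside; at 1.0 kcal/mol the margin is over half of the median's 1.4 kcal/mol: the rule says which way the barrier shifts rather than how far. For the step at hand, 22.8 kcal/mol plus 1.4 kcal/mol gives 24.2 kcal/mol; in the conductor-like model of acetonitrile the calculation finds 24.0 kcal/mol; the two lie 0.2 kcal/mol apart, inside the margin; without the 1.4 kcal/mol of the rule the gap is 1.2 kcal/mol.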